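Looking at the two structures on the board, the forecaster thought at once of a double hydrogen transfer, and it pictured both hydrogens moving round a ring of reacting atoms in a single event. Let us lay out what is drawn before we go on with that reasoning. Partner A is `[CH2:7]=[CH:2]C`, which bears C2, H7, C7 and H2, and partner B is `[H]/N=C(C)/[C:1](C)=[N:3]/[H]`, which bears C1 and N3. The whole step is `C[CH:2]=[CH2:7].[H]/N=C(C)/[C:1](C)=[N:3]/[H]>>C[C:2]#[CH:7].[H]/N=C(\C)[CH:1](C)[NH2:3]`. Reading the drawing, H2 leaves C2 and ends up on C1, and H7 leaves C7 and ends up on N3. The bonds C2-H2 and C7-H7 break, and the bonds C1-H2 and N3-H7 form. What remains of the three-carbon molecule is `C#CC`, and the other molecule ends as `[H]/N=C(\C)C(C)N`, with its second imine group untouched. The six reacting atoms close a ring at the saddle point.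

Now the forecast itself. The forecaster reasoned that the balance of bonds made and lost should govern both the barrier and the look of the transition state. It reasoned that turning a carbon-carbon double bond into a triple bond would cost more than saturating one carbon-nitrogen double bond gives back. The neighbouring imine and the methyl groups were thought to help only a little. The forecaster concluded that the step should run uphill, so the transition state should come late. For the barrier, the forecaster judged that cyclic hydrogen transfers of this kind should sit in a certain range when uphill, and it thought this one would lie toward the top of that range. For the geometry, the forecaster expected the breaking carbon-hydrogen bonds to be stretched and the forming bonds to be already short. It reasoned that C1-H2 would stand somewhat beyond a normal carbon-hydrogen length. It guessed that C7-H7 would be stretched by a like amount, since the nitrogen end should accept its hydrogen more readily than the carbon end.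

We turn to the calculation and begin with geometry, taking the hydrogen that travels between the two carbons. On its way from C2 to C1, the optimised saddle point has C2-H2 measuring 1.34 Å at the transition state and C1-H2 measuring 1.36 Å. The forecast of 1.40 Å for C1-H2 was 0.04 Å too long, which counts as a hit. The other hydrogen, H7, starts out with C7-H7 measuring 1.09 Å at the reactant end of the path. At the saddle point we find C7-H7 measuring 1.59 Å at the transition state, alongside N3-H7 measuring 1.14 Å. On this carbon-hydrogen distance, the forecast of 1.38 Å for C7-H7 was 0.21 Å too short.

How far has each bond come in electronic terms? A word on conventions for that: charges are IAO charges and bond orders are Wiberg bond orders in the IAO basis, at B3LYP-D3(BJ)/def2-SVP. For the pair of bonds around H2, C2-H2 has made 51% of its change in bond order at the transition state, and C1-H2 has made 48% of its change in bond order. For the pair around H7, C7-H7 has made 73% of its change in bond order, and N3-H7 has made 72% of its change in bond order. Across the ring, on average the four forming and breaking bonds stand at 61% of their change in bond order. That brings us to where the saddle point lies along the path: the blind forecast that the transition state would be late holds: the transition state is late.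

Energies remain, and we fix what we mean by them: unless something else is named, an energy here is an electronic energy at ωB97M-V/def2-TZVP on geometries from B3LYP-D3(BJ)/def2-SVP in the gas phase, and a barrier is counted from the complex of the two partners. Between the two ends, the computed path has a reaction energy of 19.5 kcal/mol in electronic energy between the minima at the two ends of the path at ωB97M-V/def2-TZVP//B3LYP-D3(BJ)/def2-SVP in the gas phase. For the climb we write down the other two functionals as well. The geometry level itself yields a barrier of 56.6 kcal/mol in electronic energy above the complex of the two partners at B3LYP-D3(BJ)/def2-SVP in the gas phase. A single point on the same structures returns a barrier of 60.8 kcal/mol in electronic energy above the complex of the two partners at M06-2X/def2-TZVP//B3LYP-D3(BJ)/def2-SVP in the gas phase. Our reference functional comes out with a barrier of 62.7 kcal/mol in electronic energy above the complex of the two partners at ωB97M-V/def2-TZVP//B3LYP-D3(BJ)/def2-SVP in the gas phase. As for the height of this climb, the blind forecast of 48.0 kcal/mol for the barrier in electronic energy above the complex of the two partners at ωB97M-V/def2-TZVP//B3LYP-D3(BJ)/def2-SVP in the gas phase was 14.7 kcal/mol too low.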